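`Cl[C:3]1=[CH:1][CH:8]=[CH:9]CC1.N#C[C:4]#[C:2]C#N`

The question is what the group on C3 does to the barrier and the transition state when a substituted cyclohexadiene adds to an alkyne bearing two cyano groups. The chloro member is drawn as `Cl[C:3]1=[CH:1][CH:8]=[CH:9]CC1.N#C[C:4]#[C:2]C#N>>N#C[C:4]1=[C:2](C#N)[C@@H:9]2CC[C@@:3]1(Cl)[CH:1]=[CH:8]2`, and the cyano member as `N#C[C:3]1=[CH:1][CH:8]=[CH:9]CC1.N#C[C:4]#[C:2]C#N>>N#C[C@@:3]12CC[C@@H:9]([CH:8]=[CH:1]1)[C:2](C#N)=[C:4]2C#N`. In the first, the diene `Cl[C:3]1=[CH:1][CH:8]=[CH:9]CC1` meets the alkyne `N#C[C:4]#[C:2]C#N`; in the second, the diene is `N#C[C:3]1=[CH:1][CH:8]=[CH:9]CC1`, and the alkyne stays the same. The varied group sits on C3, an atom that gains a bond. C3-C4 forms at that end of the diene and C9-C2 forms at the other, while C9 carries a hydrogen. Each alkyne carbon, C4 and C2, bears a cyano group. Inside the ring, C1-C8 rises to a double bond, while C3-C1 and C8-C9 drop to single bonds; in the alkyne, C4-C2 drops from a triple to a double bond.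

The forecaster reasoned that an electron-poor alkyne would need a diene able to donate electrons. It expected the chloro group to do little harm at the diene end. The forecaster thought the cyano group would pull electron density from C3 and weaken the orbital interaction with the alkyne. The forecaster concluded that the chloro member should have the lower barrier, and it guessed a figure for the gap.

Unless the sentence names something else, read every energy as electronic energy at ωB97M-V/def2-TZVP on geometries from B3LYP-D3(BJ)/def2-SVP in the gas phase and every barrier as measured from the separated molecules. Now the direction: the blind forecast that the chloro member would have the lower barrier holds: the barrier in electronic energy above the separated molecules at ωB97M-V/def2-TZVP//B3LYP-D3(BJ)/def2-SVP in the gas phase for the chloro member, 15.6 kcal/mol, is lower than that for the cyano member, 19.6 kcal/mol. The blind forecast of 3.0 kcal/mol for the gap by which the chloro member would lie below the other, both barriers taken in electronic energy above the separated molecules at ωB97M-V/def2-TZVP//B3LYP-D3(BJ)/def2-SVP in the gas phase, came out 1.0 kcal/mol too small, which counts as a hit. In the calculation, the barrier in electronic energy above the separated molecules at ωB97M-V/def2-TZVP//B3LYP-D3(BJ)/def2-SVP in the gas phase of the chloro member lies 4.0 kcal/mol below that of the cyano member.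

The bond to ask about next is C3-C4, which closes on the carbon bearing the varied group. C3-C4 at the transition state of the cyano member, 2.46 Å, is shorter than that bond at the transition state of the chloro member, 2.51 Å. The other new bond is C9-C2, at the diene end that carries a hydrogen. Bond orders are Wiberg bond orders in the IAO basis, at B3LYP-D3(BJ)/def2-SVP. The two members are about the same in the C9-C2 distance, the share of its change in bond order that C3-C4 has made and the share of its change in bond order that C9-C2 has made, all at the transition state. Within the chloro member, C9-C2 at the transition state of the chloro member, 2.14 Å, is shorter than C3-C4, 2.51 Å, and C9-C2 is further along than C3-C4 at the transition state of the chloro member. For the cyano member, C3-C4 at the transition state of the cyano member, 2.46 Å, is longer than C9-C2, 2.16 Å. As for the place of the saddle point on the path, the transition state is early in both members.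

The step ends in the bicyclic adduct, and the reaction energy in electronic energy between the separate, relaxed molecules of the two sides at ωB97M-V/def2-TZVP//B3LYP-D3(BJ)/def2-SVP in the gas phase for the cyano member, -52.1 kcal/mol, is higher than that for the chloro member, -56.4 kcal/mol. The barrier in electronic energy above the separated molecules at B3LYP-D3(BJ)/def2-SVP in the gas phase for the cyano member, 14.3 kcal/mol, is higher than that for the chloro member, 9.7 kcal/mol.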